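`[CH:9]#[N+:2][CH2-:8].COC(=O)OC[C:1]#[CH:6]`

We have two bonds to make on the board today, C9-C1 and C8-C6, in `[CH:9]#[N+:2][CH2-:8].COC(=O)OC[C:1]#[CH:6]>>COC(=O)OC[C:1]1=[CH:6][CH2:8][N:2]=[CH:9]1`. The drawing marks no bond as broken outright. C1-C6 and N2-C9 are each drawn triple on the left and double on the right. N2 keeps both of its neighbours, C8 and C9. On the left N2 carries the formal positive charge and C8 the formal negative one, and on the right both are neutral. The product carries a five-membered ring. The side chain on C1 comes through unchanged as drawn.

The step drawn here, read from left to right, is a 1,3-dipolar cycloaddition of a nitrile ylide to an alkyne.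

How high is the barrier of this step? And what happens to that number as we move from one kind of energy to the next?

For the numbers, what follows is electronic energy at ωB97M-V/def2-TZVP on geometries from B3LYP-D3(BJ)/def2-SVP in the gas phase wherever nothing else is named, with each barrier counted from the separated molecules. With that convention, the calculation finds a 5.8 kcal/mol barrier in electronic energy above the separated molecules at ωB97M-V/def2-TZVP//B3LYP-D3(BJ)/def2-SVP in the gas phase.

Now we bring in the vibrations. Going from electronic energy to electronic energy with zero-point energy at B3LYP-D3(BJ)/def2-SVP in the gas phase raises the barrier, counted from the separated molecules, by 1.1 kcal/mol. Our entry for this kind of energy is a 6.9 kcal/mol barrier in electronic energy with zero-point energy above the separated molecules at ωB97M-V/def2-TZVP//B3LYP-D3(BJ)/def2-SVP in the gas phase.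

Enthalpy is the next column on the board. Going from electronic energy to enthalpy at B3LYP-D3(BJ)/def2-SVP in the gas phase moves the barrier, counted from the separated molecules, by 0.6 kcal/mol, which counts as about the same. We write down a 6.4 kcal/mol barrier in enthalpy above the separated molecules at ωB97M-V/def2-TZVP//B3LYP-D3(BJ)/def2-SVP in the gas phase.

The free energy of activation is the difference in Gibbs energy between the saddle point and the separated molecules, at a chosen temperature and standard state.

Let us take the harmonic treatment next. Going from electronic energy to free energy (harmonic, 1 atm) at B3LYP-D3(BJ)/def2-SVP in the gas phase raises the barrier, counted from the separated molecules, by 12.5 kcal/mol. The entry in this column is an 18.3 kcal/mol barrier in free energy (harmonic, 1 atm) above the separated molecules at ωB97M-V/def2-TZVP//B3LYP-D3(BJ)/def2-SVP in the gas phase.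

Then we change the treatment of the low modes. Going from electronic energy to free energy (low modes after Grimme, 1 atm) at B3LYP-D3(BJ)/def2-SVP in the gas phase raises the barrier, counted from the separated molecules, by 13.1 kcal/mol. The calculation now has an 18.9 kcal/mol barrier in free energy (low modes after Grimme, 1 atm) above the separated molecules at ωB97M-V/def2-TZVP//B3LYP-D3(BJ)/def2-SVP in the gas phase.

The standard state is the last thing on our list of kinds. For the harmonic treatment we write a 16.4 kcal/mol barrier in free energy (harmonic, 1 M) above the separated molecules at ωB97M-V/def2-TZVP//B3LYP-D3(BJ)/def2-SVP in the gas phase. For the low modes after Grimme we write a 17.0 kcal/mol barrier in free energy (low modes after Grimme, 1 M) above the separated molecules at ωB97M-V/def2-TZVP//B3LYP-D3(BJ)/def2-SVP in the gas phase.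

Where does the step lead?

The path ends with a reaction energy in electronic energy between the minima at the two ends of the path at ωB97M-V/def2-TZVP//B3LYP-D3(BJ)/def2-SVP in the gas phase that comes to -93.6 kcal/mol. We also note a reaction energy in electronic energy between the minima at the two ends of the path at B3LYP-D3(BJ)/def2-SVP in the gas phase that comes to -90.3 kcal/mol.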